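The bonds to make and break are read from `CC(C)C/[C:3](=[N:4]\C)[O:1][C:2](C)=O>>CC(C)C[C:3]([N:4](C)[C:2](C)=O)=[O:1]`: N4-C2 forms and O1-C2 breaks.

As drawn, from left to right, this step is a Mumm rearrangement.

The left side is an isoimide, an open chain built around C3, which has three partners. One is the isobutyl group, attached through its methylene carbon. The second is N4, joined to C3 by a double bond and carrying a methyl group. The third is O1, joined to C3 by a single bond and also bonded to C2. C2 is the carbonyl carbon of an acetyl group, with its own doubly bonded oxygen and a methyl group. The right side is an imide, also an open chain. Its nitrogen, N4, has three single bonds: one to C3, one to C2 and one to the methyl group. Both C3 and C2 are carbonyl carbons. C3-O1 rises to a double bond, and O1 becomes the carbonyl oxygen at C3, with no second partner. C3-N4 drops to a single bond. The acetyl carbon C2 is bonded to N4 on the right side, where it was bonded to O1 on the left. The two molecules are isomers, and neither carries a formal charge.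

The energies are electronic, in the gas phase; the geometries come from B3LYP-D3(BJ)/def2-SVP and stay the same at both levels; by reaction energy is meant the difference between the reactant and the product, each at its lowest located minimum. This step's reaction energy is -18.2 kcal/mol at B3LYP/def2-SVP and -18.5 kcal/mol at B3LYP-D3(BJ)/def2-SVP: the reaction energy shifts by -0.3 kcal/mol. Within the class, over 147 counted steps, the shift has a median of -2.5 kcal/mol, eight of ten from -3.3 kcal/mol to -1.1 kcal/mol; among those counted, this step lies over that span. Given a further step of the class, take 2.5 kcal/mol off the value at B3LYP/def2-SVP, and the result estimates its reaction energy at B3LYP-D3(BJ)/def2-SVP, with a margin of 1.4 kcal/mol, that span's farthest reach from its median; what the margin covers is the shift's spread among the counted steps, not the error of either level. Applied to this step, the rule turns -18.2 kcal/mol into -20.7 kcal/mol (less 2.5 kcal/mol), against -18.5 kcal/mol at B3LYP-D3(BJ)/def2-SVP, 2.2 kcal/mol away, outside the margin.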